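`C[C:8](=[O:5])[O:7][C@@H:2](c1ccoc1)[CH3:1]`

C2 is the atom to read from. It carries a furan ring, the ester oxygen O7 and a methyl group whose carbon is C1, and one hydrogen of that methyl group is named H1. O7 links C2 to an acetyl group, whose carbonyl carbon is C8 and whose carbonyl oxygen is O5. So H1 stands on the carbon next to the one that bears the ester oxygen, and O5 is the oxygen of the ester group with no bond to C2.

The step as drawn is `C[C:8](=[O:5])[O:7][C@@H:2](c1ccoc1)[CH3:1]>>C[C:8]([OH:5])=[O:7].c1cc([CH:2]=[CH2:1])co1`.

As drawn, from left to right, this step is an ester pyrolysis (syn elimination of an acid from a carboxylic or carbonic ester).

Reading the two sides against each other, H1-O5 forms, while H1-C1 and C2-O7 break. The acid carries the former H1 on O5. The furan ring comes away bearing a vinyl group, and C1-C2 rises to a double bond. In the acid, O7-C8 rises to a double bond and C8-O5 drops to a single bond. H1, C1, C2, O7, C8 and O5 are the reacting atoms, and at the transition state they form a ring of six atoms.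

The path can now be walked from the reactant end. What follows is electronic energy at B3LYP-D3(BJ)/def2-SVP in the gas phase wherever nothing else is named, with each barrier counted from the minimum at the reactant end of the path, and bond orders are Wiberg bond orders in the IAO basis. The atoms to watch are H1, O5, C1, C2 and O7.

1% into the stretch of the path in which the bonds change, the electronic energy at B3LYP-D3(BJ)/def2-SVP in the gas phase stands at 17.8 kcal/mol above the minimum at the reactant end of the path; H1-O5 is 1.94 Å long (bond order 0.03), H1-C1 is 1.09 Å long (0.91), C2-O7 is 1.60 Å long (0.81).

Where does the transition state lie on this path? The transition state comes at 63% of the stretch of the path in which the bonds change.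

How high does it stand? The calculation gives a barrier in electronic energy above the minimum at the reactant end of the path at B3LYP-D3(BJ)/def2-SVP in the gas phase that comes to 40.4 kcal/mol, set beside a barrier in electronic energy above the minimum at the reactant end of the path at ωB97M-V/def2-TZVP//B3LYP-D3(BJ)/def2-SVP in the gas phase that comes to 45.9 kcal/mol.

How far have the three forming and breaking bonds come at the transition state? The three forming and breaking bonds have made 50% of their change in bond order at the transition state, on average: by that measure (under 40% early, over 60% late) it is central; where it lies on the way, in per cent of the stretch, is another measure. Along the path the bonds change in one stage.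

H1, O5, C1, C2 and O7 are the atoms to look at once more, now on the product side of the transition state.

97% into the stretch of the path in which the bonds change, the electronic energy at B3LYP-D3(BJ)/def2-SVP in the gas phase stands at 20.7 kcal/mol above the minimum at the reactant end of the path; H1-O5 is 0.99 Å long (bond order 0.75), H1-C1 is 1.81 Å long (0.08), C2-O7 is 2.37 Å long (0.03).

The point at 97% of that stretch is not the path's end: its energy stands 12.3 kcal/mol above the minimum at the product end of the path. The step comes out with a reaction energy of 8.4 kcal/mol in electronic energy between the minima at the two ends of the path at B3LYP-D3(BJ)/def2-SVP in the gas phase.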